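`O=C1CC[N+:2](=[CH2:9])[N-:4]1.C1CC1[CH:3]=[CH2:6]>>O=C1CC[N:2]2[CH2:9][C@H:3](C3CC3)[CH2:6][N:4]12`

`O=C1CC[N+:2](=[CH2:9])[N-:4]1.N#CC[CH:3]=[CH2:6]>>N#CC[C@@H:3]1[CH2:9][N:2]2CCC(=O)[N:4]2[CH2:6]1`

One class holds both reactions shown: taken from left to right as drawn, either one is a 1,3-dipolar cycloaddition of an azomethine imine to an alkene.

One swap separates the two drawings: the group on C3 is cyclopropyl in the cyclopropyl member and cyanomethyl in the cyanomethyl member. Left-hand side, either member: two separate molecules. One is the azomethine imine, a five-membered ring carrying a ring carbonyl and an exocyclic methylene. In it, N2 bears the plus charge and the double bond to C9, and N4 bears the minus charge. The other is a terminal alkene, with C3 double-bonded to the methylene end C6. Right-hand side, either member: one neutral molecule of two fused five-membered rings sharing a nitrogen-nitrogen bond. Two bonds form, C9-C3 and N4-C6. C9-N2 drops to a single bond, and C3-C6 drops to a single bond. The formal charges on N2 and N4 are gone. Now the changed group, on both sides of the arrow. It is attached to C3, an atom whose bonds change. In the cyclopropyl member the atom on C3 is a ring carbon of the cyclopropyl group. In the cyanomethyl member the atom on C3 is a methylene carbon, and the cyano group stands on that methylene, one atom off C3.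

Structures are not part of the comparison: reactants and products are the gas-phase ones in both media; a difference of 1.0 kcal/mol or less is too close to call; above that, the lower reaction energy is the more negative or less positive one; only the medium changes; the reaction energies stay electronic and at B3LYP-D3(BJ)/def2-SVP; right-hand side less left-hand side, taken between the separate, relaxed molecules of the two sides: that is either member's reaction energy.

The reaction energies in the gas phase are -41.8 kcal/mol (the cyclopropyl member) and -42.9 kcal/mol (the cyanomethyl member), so that the cyanomethyl member lies 1.1 kcal/mol lower.

The cyclopropyl member has a reaction energy of -38.5 kcal/mol in a conductor-like polarizable continuum model of toluene, the cyanomethyl member one of -39.8 kcal/mol; the two differ by 1.3 kcal/mol, with the cyanomethyl member the lower.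

The difference, the cyanomethyl member's reaction energy less the cyclopropyl member's, is what a formal exchange would cost or give: the cyanomethyl member's reaction forwards together with the cyclopropyl member's backwards.

On going from the gas phase to the conductor-like model of toluene the reaction energy of the cyclopropyl member shifts by +3.3 kcal/mol, the one of the cyanomethyl member by +3.1 kcal/mol; the difference was -1.1 kcal/mol and becomes -1.3 kcal/mol: a change of 0.2 kcal/mol.

In this class, where 288 pairs of 303 reactions are counted, the median sizes are 2.9 kcal/mol for the shift of a reaction energy and 0.4 kcal/mol for the change of a difference; in eight pairs out of ten the change stays at 0.8 kcal/mol or less; for the 200 pairs that can be ranked in the gas phase, the ranking in the conductor-like model of toluene is the same in 184, reversed in none and too close to call in 16; the pairs counted for the class include this pair.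

In the case of one more pair from this class, take the difference as it stands in the gas phase and use that value in the conductor-like model of toluene: eight pairs out of ten stay within 0.8 kcal/mol; the ranking is kept in 184 of 200 ranked pairs; a difference changes by 0.4 kcal/mol in the median, a reaction energy on its own shifts by 2.9 kcal/mol: at least twice as much; what is measured is the change of medium, not the error of the continuum model.

Held against that rule, this pair's difference changes by 0.2 kcal/mol, within the rule's 0.8 kcal/mol; the cyanomethyl member stays the lower member, in the gas phase and in the conductor-like model of toluene.

How often such an estimate holds was counted on some computed cases of the class; for further cases it may hold less often.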